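`C[CH:5](CO[N:3]=[O:8])[OH:2]>>C[C:5](CO[NH:3][OH:8])=[O:2]`

Which atoms of the nitrite ester group become more negative on the way to the transition state?

As drawn, the reactant `C[CH:5](CO[N:3]=[O:8])[OH:2]` is a secondary alcohol whose neighbouring methylene carries a nitrite ester through oxygen. The product `C[C:5](CO[NH:3][OH:8])=[O:2]` is a methyl ketone whose nitrogen and terminal oxygen each hold a hydrogen. N3-H5 forms, O8-H2 forms, C5-H5 breaks and O2-H2 breaks. The reacting atoms form a ring of six atoms at the transition state.

Bond by bond, the Wiberg order (IAO basis, at B3LYP-D3(BJ)/def2-SVP) at the reactant end of the path, then at the transition state, then at the product end: N3-H5 0.00, 0.63, 0.91; O8-H2 0.00, 0.27, 0.79; C5-H5 0.92, 0.26, 0.00; O2-H2 0.85, 0.59, 0.08; C5-O2 0.97, 1.30, 1.84; N3-O8 1.92, 1.43, 1.05.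

C5-H5 is the bond from the carbinol carbon to its own hydrogen, and O2-H2 is the bond within the hydroxyl group on that same carbon. For these two bonds the calculation shows that at the transition state C5-H5, which breaks, has gone through 72% of its change in bond order, the most among the bonds that form or break, and O2-H2, which breaks, through 34%, the least.

In e, and in the order given above, the named atoms bear these IAO charges, at B3LYP-D3(BJ)/def2-SVP: H5 0.10, 0.17, 0.22; C5 0.11, 0.25, 0.37; O2 -0.54, -0.42, -0.39; H2 0.34, 0.33, 0.33; O8 -0.20, -0.32, -0.42; N3 0.23, 0.12, -0.03.

O8 is the terminal oxygen of the nitrite ester, drawn with a double bond to N3, and N3 is also joined to the ester oxygen that leads back to the methylene group. On this pair the computed charges show that on the way to the transition state O8 and N3 have become more negative by 0.12 e and 0.11 e: the two largest such shifts among the named atoms. C5 is the carbon that carries the methyl group, the methylene group and the hydroxyl oxygen O2, and it becomes the carbonyl carbon of the ketone. At this end of the molecule, on the way to the transition state C5 and O2 have become more positive by 0.14 e and 0.12 e: the two largest such shifts among the named atoms. Along the path from the alcohol to the ketone, of the whole shift in charge on the named atoms about half lies before the transition state.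

The two hydrogens leave the carbinol unit and arrive at the nitrite unit, and the two units are linked in the drawing through the methylene group and the ester oxygen. As to where the atoms named for their charges sit, neither C5-H5 nor O2-H2 ends at O8; neither C5-H5 nor O2-H2 ends at N3; C5-H5, the bond that has come furthest, has C5 at one end.

For this double transfer of hydrogen from the carbinol unit to the nitrite ester the calculation gives a 57.4 kcal/mol barrier in electronic energy above the minimum at the reactant end of the path at ωB97M-V/def2-TZVP//B3LYP-D3(BJ)/def2-SVP in the gas phase.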